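The question is what the transition state of the step `CC(=O)Oc1ccc[n:4][c:5]1[N:3]=[N+:1]=[N-:9]>>CC(=O)Oc1ccc[n:4]2[c:5]1[n:3][n:1][n:9]2` looks like and how high its barrier is.

The starting molecule has a six-membered ring with one nitrogen in it, and that nitrogen is N4. Its neighbour C5 carries the azide chain, bonded through N3, with N1 in the middle and N9 at the free end. The ring carbon on the other side of C5 carries the ester group through its oxygen. The product has a five-membered ring fused to the six-membered one. As drawn, from left to right, this step is an azide-tetrazole ring closure. One bond forms, N4-N9, and none breaks.

From the structures alone, the cost of the closure would lie in bending the azide chain and in bringing N4 and N9 into contact against the repulsion of their lone pairs. The pyridine ring would also be partly disrupted on the way. The forecaster reasoned that N4 must act as the nucleophilic end. Anything that drains density from the ring should then make the climb harder. The forecaster judged that the ester group would pull on the N4 lone pair through its oxygen, and that donation from the same oxygen would partly offset the pull. It expected a net increase in the barrier on that account. A further cost was expected from turning the azide toward N4 and from the loss of rotational freedom. The forecaster expected the new bond to remain long at the transition state because the azide should have only partly bent by then.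

What does the transition state look like? Charges are IAO charges and bond orders are Wiberg bond orders in the IAO basis, at B3LYP-D3(BJ)/def2-SVP. The optimised structure has N4-N9 measuring 1.97 Å at the transition state, on the way to N4-N9 measuring 1.35 Å at the product end of the path. The blind forecast of 1.98 Å for N4-N9 at the transition state was 0.01 Å too long, which counts as a hit. Across the chain and the ring, the transition state has N4-N9 with a bond order of 0.46, C5-N3 with a bond order of 1.18 and N1-N9 with a bond order of 2.09. N4-N9 has made 38% of its change in bond order. The saddle point is early, and the path runs in one stage.

What happens to the charge on the two nitrogens that meet? On the ring side, the calculation has -0.30 e on N4 at the reactant end of the path and -0.17 e on N4 at the transition state. The end of the chain has -0.13 e on N9 at the reactant end of the path and -0.07 e on N9 at the transition state.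

How high is the climb to this structure? Unless something else is named, an energy here is a free energy (harmonic, 1 atm) at ωB97M-V/def2-TZVP on geometries from B3LYP-D3(BJ)/def2-SVP in the gas phase, and a barrier is counted from the minimum at the reactant end of the path. Keeping the structures of the saddle point and of the minima on both sides as B3LYP-D3(BJ)/def2-SVP gave them, the barrier in free energy (harmonic, 1 atm) above the minimum at the reactant end of the path in the gas phase is 20.9 kcal/mol at B3LYP-D3(BJ)/def2-SVP, 24.0 kcal/mol at M06-2X/def2-TZVP, 21.1 kcal/mol at PBE0-D3(BJ)/def2-SVP, 21.4 kcal/mol at ωB97X-D/6-311+G(d,p) and 20.4 kcal/mol at ωB97M-V/def2-TZVP. For the height of the climb, the blind forecast of 23.0 kcal/mol for the barrier in free energy (harmonic, 1 atm) above the minimum at the reactant end of the path at ωB97M-V/def2-TZVP//B3LYP-D3(BJ)/def2-SVP in the gas phase was 2.6 kcal/mol too high. Going from the gas phase to the SMD (solvation model based on density) continuum model of acetonitrile at B3LYP-D3(BJ)/def2-SVP, in electronic energy, lowers the barrier, counted from the reactant at its lowest located minimum, by 1.8 kcal/mol.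

Where does the step end? The closure comes out with a reaction energy in free energy (harmonic, 1 atm) between the minima at the two ends of the path at ωB97M-V/def2-TZVP//B3LYP-D3(BJ)/def2-SVP in the gas phase that comes to -1.8 kcal/mol.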